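The azide `C=C[N:9]=[N+:4]=[N-:5]` has a vinyl group on N9, the nitrogen at one end of its chain of three. N4 stands in the middle, and N5 at the other end carries no group at all. The alkyne `CCOC[C:7]#[CH:2]` has its two reacting carbons side by side: C7 bears the ethoxymethyl group, and C2 bears a hydrogen.

How can these two molecules join? Each end of the azide can bond to one end of the triple bond, and there are two ways to pair them. The ring that closes has five atoms in both cases, three nitrogens and two carbons, and the pairing settles which group stands beside which. On the path called substituted carbon at substituted nitrogen, `C=C[N:9]=[N+:4]=[N-:5].CCOC[C:7]#[CH:2]>>C=C[n:9]1[n:4][n:5][cH:2][c:7]1COCC`, N9-C7 and N5-C2 form, and the product `C=Cn1nncc1COCC` has the ethoxymethyl group on the ring carbon next to the vinyl-bearing nitrogen. On the path called substituted carbon at terminal nitrogen, `C=C[N:9]=[N+:4]=[N-:5].CCOC[C:7]#[CH:2]>>C=C[n:9]1[n:4][n:5][c:7](COCC)[cH:2]1`, N9-C2 and N5-C7 form, and in the product `C=Cn1cc(COCC)nn1` the ring carbon next to the vinyl-bearing nitrogen carries the hydrogen.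

Which pairing should have the smaller barrier? The forecaster reasoned that N9 would be the nucleophilic end of the azide and N5 the electrophilic end. The forecaster judged that the ethoxymethyl group would leave the alkyne nearly neutral, and it reasoned that C2 would carry the larger orbital lobe. Pairing N9 with C2 should then give the better overlap. The path joining N9 to C7 would put the ethoxymethyl group beside the vinyl group, and the forecaster argued that this would raise its barrier slightly. The forecaster expected that the substituted carbon at terminal nitrogen path would have the lower barrier, and it thought that the gap would be small.

The level is ωB97M-V/def2-TZVP//B3LYP-D3(BJ)/def2-SVP in the gas phase, the energies are given in electronic energy and a barrier is counted from the separated molecules, unless something else is named. Concerning the two barriers, the blind forecast that the substituted carbon at terminal nitrogen path would have the lower barrier does not hold: the barrier in electronic energy above the separated molecules at ωB97M-V/def2-TZVP//B3LYP-D3(BJ)/def2-SVP in the gas phase on the substituted carbon at terminal nitrogen path, 20.4 kcal/mol, is higher than that on the substituted carbon at substituted nitrogen path, 17.4 kcal/mol. The blind forecast of 1.2 kcal/mol for the gap by which the substituted carbon at terminal nitrogen path would lie below the other, both barriers taken in electronic energy above the separated molecules at ωB97M-V/def2-TZVP//B3LYP-D3(BJ)/def2-SVP in the gas phase, came out 4.2 kcal/mol too large.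

How does the bond making look on each path? By bond order is meant the Wiberg bond order in the IAO basis, at B3LYP-D3(BJ)/def2-SVP. Here the optimised geometry has lengths of 2.23 Å for N9-C7 and 2.13 Å for N5-C2 at the transition state of the substituted carbon at substituted nitrogen path. N5-C2 and N9-C7 are about equally far along at the transition state of the substituted carbon at substituted nitrogen path. On the other side, the optimised geometry has lengths of 2.21 Å for N9-C2 and 2.16 Å for N5-C7 at the transition state of the substituted carbon at terminal nitrogen path. At the transition state of the substituted carbon at terminal nitrogen path, N5-C7 and N9-C2 are about equally far along.

Where along the reaction do these structures stand? The transition state is early in both paths. The mean share of their change in bond order that the two forming bonds have made at the transition state of the substituted carbon at terminal nitrogen path, 22%, and that at the transition state of the substituted carbon at substituted nitrogen path, 22%, are about the same. Next comes the evenness of the two forming bonds: the synchronicity at the transition state of the substituted carbon at substituted nitrogen path, 0.92, is smaller than that at the transition state of the substituted carbon at terminal nitrogen path, 0.98.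

What stands between the two barriers? The barrier in electronic energy above the separated molecules at ωB97M-V/def2-TZVP//B3LYP-D3(BJ)/def2-SVP in the gas phase of the substituted carbon at substituted nitrogen path lies 3.0 kcal/mol below that of the substituted carbon at terminal nitrogen path. In the calculation, the substituted carbon at substituted nitrogen path is favoured over the substituted carbon at terminal nitrogen path, of the paths computed.

Do the two products differ in energy? The reaction energy in electronic energy between the separate, relaxed molecules of the two sides at ωB97M-V/def2-TZVP//B3LYP-D3(BJ)/def2-SVP in the gas phase on the substituted carbon at terminal nitrogen path, -74.0 kcal/mol, and that on the substituted carbon at substituted nitrogen path, -73.9 kcal/mol, are about the same. Another pair of barriers comes with the optimised geometries: the barrier in electronic energy above the separated molecules at B3LYP-D3(BJ)/def2-SVP in the gas phase on the substituted carbon at substituted nitrogen path, 10.0 kcal/mol, is lower than that on the substituted carbon at terminal nitrogen path, 13.8 kcal/mol.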